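`CC(=O)O[C:2]1=[C:4](C)[CH2:3]C[CH2:5]1`

The ring of the reactant holds five carbons, and its double bond C4-C2 carries an acetoxy group on C2 and a methyl group on C4. The ring neighbours of these two atoms, C5 beside C2 and C3 beside C4, carry H5 and H3, and one methylene carbon stands between C3 and C5. The step as drawn is `CC(=O)O[C:2]1=[C:4](C)[CH2:3]C[CH2:5]1>>CC(=O)O[C:2]1=[CH:5]C[CH:3]=[C:4]1C.[H][H]`.

As drawn, from left to right, this step is a loss of dihydrogen from a five-membered ring (a 1,4-elimination across the ring).

Two carbon-hydrogen bonds break, H3-C3 and C5-H5, and one new bond forms, H3-H5. In the drawn product, C4-C2 drops to a single bond, while C3-C4 and C2-C5 each rise to a double bond. How high is the barrier of this step? How far does that number differ from level to level on unchanged structures? What is the reaction energy between the two sides?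

The saddle point and the minima on both sides were optimised at B3LYP-D3(BJ)/def2-SVP, and every other level here is a single point on those geometries. The level is B3LYP-D3(BJ)/def2-SVP in the gas phase, the energies are given in electronic energy and a barrier is counted from the reactant at its lowest located minimum, unless something else is named. For the geometry's own level, the calculation finds a barrier that comes to 62.2 kcal/mol above the reactant at its lowest located minimum, in electronic energy at B3LYP-D3(BJ)/def2-SVP in the gas phase. Three of the further levels share one functional and differ in basis set. The first of them gives a barrier that comes to 69.2 kcal/mol above the reactant at its lowest located minimum, in electronic energy at M06-2X/6-31G(d)//B3LYP-D3(BJ)/def2-SVP in the gas phase. The second yields a barrier that comes to 67.8 kcal/mol above the reactant at its lowest located minimum, in electronic energy at M06-2X/6-311+G(d,p)//B3LYP-D3(BJ)/def2-SVP in the gas phase. The third arrives at a barrier that comes to 67.6 kcal/mol above the reactant at its lowest located minimum, in electronic energy at M06-2X/def2-TZVP//B3LYP-D3(BJ)/def2-SVP in the gas phase. The two remaining levels each bring a functional of their own. One of them gives a barrier that comes to 62.9 kcal/mol above the reactant at its lowest located minimum, in electronic energy at PBE0-D3(BJ)/def2-TZVP//B3LYP-D3(BJ)/def2-SVP in the gas phase. The last yields a barrier that comes to 68.6 kcal/mol above the reactant at its lowest located minimum, in electronic energy at ωB97X-D/6-311+G(d,p)//B3LYP-D3(BJ)/def2-SVP in the gas phase.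

Now the reaction energies, level by level in the same order. The geometry's own level gives a 32.7 kcal/mol reaction energy between the separate, relaxed molecules of the two sides, in electronic energy at B3LYP-D3(BJ)/def2-SVP in the gas phase. The first single point yields a 35.5 kcal/mol reaction energy between the separate, relaxed molecules of the two sides, in electronic energy at M06-2X/6-31G(d)//B3LYP-D3(BJ)/def2-SVP in the gas phase. The second gives a 32.9 kcal/mol reaction energy between the separate, relaxed molecules of the two sides, in electronic energy at M06-2X/6-311+G(d,p)//B3LYP-D3(BJ)/def2-SVP in the gas phase. The third yields a 32.0 kcal/mol reaction energy between the separate, relaxed molecules of the two sides, in electronic energy at M06-2X/def2-TZVP//B3LYP-D3(BJ)/def2-SVP in the gas phase. The fourth gives a 35.0 kcal/mol reaction energy between the separate, relaxed molecules of the two sides, in electronic energy at PBE0-D3(BJ)/def2-TZVP//B3LYP-D3(BJ)/def2-SVP in the gas phase. The fifth arrives at a 35.2 kcal/mol reaction energy between the separate, relaxed molecules of the two sides, in electronic energy at ωB97X-D/6-311+G(d,p)//B3LYP-D3(BJ)/def2-SVP in the gas phase.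

The barriers can now be set against the geometry's own level, again in this order. Taking the levels one by one, with B3LYP-D3(BJ)/def2-SVP as the reference, M06-2X/6-31G(d)//B3LYP-D3(BJ)/def2-SVP gives a barrier, counted from the reactant at its lowest located minimum, that is 7.0 kcal/mol higher, in electronic energy in the gas phase. Turning to the next basis set, with B3LYP-D3(BJ)/def2-SVP as the reference, M06-2X/6-311+G(d,p)//B3LYP-D3(BJ)/def2-SVP gives a barrier, counted from the reactant at its lowest located minimum, that is 5.6 kcal/mol higher, in electronic energy in the gas phase. For the third basis set, with B3LYP-D3(BJ)/def2-SVP as the reference, M06-2X/def2-TZVP//B3LYP-D3(BJ)/def2-SVP gives a barrier, counted from the reactant at its lowest located minimum, that is 5.4 kcal/mol higher, in electronic energy in the gas phase. Among the two remaining functionals, with B3LYP-D3(BJ)/def2-SVP as the reference, PBE0-D3(BJ)/def2-TZVP//B3LYP-D3(BJ)/def2-SVP moves the barrier, counted from the reactant at its lowest located minimum, by no more than 0.7 kcal/mol, in electronic energy in the gas phase: the two values count as about the same. Finally, with B3LYP-D3(BJ)/def2-SVP as the reference, ωB97X-D/6-311+G(d,p)//B3LYP-D3(BJ)/def2-SVP gives a barrier, counted from the reactant at its lowest located minimum, that is 6.4 kcal/mol higher, in electronic energy in the gas phase.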